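`C[C:2]1(C)[C:4](=O)[O:6][C@@H:3]1C=O`

The bonds that have to change are C2-C4, C3-O6, C2-C3 and O6-C4, in this reaction: `C[C:2]1(C)[C:4](=O)[O:6][C@@H:3]1C=O>>C[C:2](C)=[CH:3]C=O.O=[C:4]=[O:6]`. The step drawn here, read from left to right, is a loss of carbon dioxide from a beta-lactone ([2+2] cycloreversion to an alkene). The starting material, `C[C:2]1(C)[C:4](=O)[O:6][C@@H:3]1C=O`, has one ring, and that ring has four atoms: going round from C2 one meets C4, then O6, then C3, and then C2 again. C2 is a quaternary carbon that bears two methyl groups and no hydrogen. C3 bears one hydrogen and a formyl group, and it is the one stereocentre drawn in the molecule. C4 is the carbonyl carbon of the lactone, with its carbonyl oxygen outside the ring. O6 is the ring oxygen, and it links C4 to C3. All the species as drawn are neutral.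

C2-C4 breaks and C3-O6 breaks. These two bonds share no atom, so the ring comes apart into two fragments, one holding C2 and C3, the other holding C4 and O6. C2-C3 rises to a double bond, and O6-C4 rises to a double bond. The formyl group, the two methyl groups and the hydrogen on C3 take no part in the bond changes as drawn. What comes out is `C[C:2](C)=[CH:3]C=O`, with a new carbon-carbon double bond beside the formyl group, and `O=[C:4]=[O:6]`, carbon dioxide, in which C4 now bears two doubly bonded oxygens, O6 being one of them. C3 is no longer a stereocentre.

Counted from the reactant at its lowest located minimum: electronic energies, gas phase, geometries from B3LYP-D3(BJ)/def2-SVP throughout. Between B3LYP/def2-SVP and B3LYP-D3(BJ)/def2-SVP this step's barrier moves by -0.8 kcal/mol: from 41.3 kcal/mol to 40.5 kcal/mol. The class's own record, 166 steps computed alike: a median move of -0.8 kcal/mol, eight of ten from -1.3 kcal/mol to -0.5 kcal/mol: this step lies inside that span. In eight of ten or more of these steps the class's median, added to the barrier at B3LYP/def2-SVP, gave the barrier at B3LYP-D3(BJ)/def2-SVP to within 0.5 kcal/mol: on a next step of the class computed alike allow for that much. For this step the sum is 40.5 kcal/mol and the barrier at B3LYP-D3(BJ)/def2-SVP 40.5 kcal/mol: 0.0 kcal/mol apart, within the allowance.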